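How high is the barrier when an azide adds across one vinyl group of `C=CC(=O)C=C`, and what happens to it when the ethyl group on the azide gives way to a 4-chlorophenyl group?

Let us begin with the drawing. The ethyl member is `CC[N:2]=[N+:7]=[N-:8].C=CC(=O)[CH:6]=[CH2:9]>>C=CC(=O)[C@@H:6]1[N:8]=[N:7][N:2](CC)[CH2:9]1`. N2 carries the ethyl group, and N8 at the other end of the azide carries no group. C9 is the terminal methylene carbon of the reacting vinyl group, and its neighbour C6 carries the carbonyl group. The 4-chlorophenyl member starts from `[N-:8]=[N+:7]=[N:2]c1ccc(Cl)cc1` and the same ketone. In both members two bonds form, N2-C9 and N8-C6. C9-C6 drops to a single bond, and N2-N7 drops to a single bond as well, so the product holds a ring of five atoms. The one change sits directly on N2, an atom that gains a bond.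

What might one expect from the structures alone? The forecaster reasoned that an aryl group on N2 would conjugate with the azide unit. It expected this conjugation to raise the energy of the orbital that donates electrons from the azide, and it thought N8 would then be a better partner for C6, mistaking C6 for the vinyl group's electron-poor carbon, which is in fact C9. The forecaster argued that the developing charge in the bent azide would spread into the ring. The forecaster expected the chlorine to damp this donation a little and to leave the benefit in place. It reasoned that an ethyl group would give only a weak inductive push. The forecaster concluded that the 4-chlorophenyl member would have the lower barrier, and it guessed a size for the gap.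

The setting, unless another is named: electronic energy, ωB97M-V/def2-TZVP//B3LYP-D3(BJ)/def2-SVP, the gas phase, with a barrier measured from the separated molecules. The blind forecast that the 4-chlorophenyl member would have the lower barrier does not hold: the barrier in electronic energy above the separated molecules at ωB97M-V/def2-TZVP//B3LYP-D3(BJ)/def2-SVP in the gas phase for the ethyl member, 11.9 kcal/mol, is lower than that for the 4-chlorophenyl member, 14.8 kcal/mol. On the size of the gap, the blind forecast of 1.5 kcal/mol for the gap by which the 4-chlorophenyl member would lie below the other, both barriers taken in electronic energy above the separated molecules at ωB97M-V/def2-TZVP//B3LYP-D3(BJ)/def2-SVP in the gas phase, came out 4.4 kcal/mol too large. From one member to the other, the barrier in electronic energy above the separated molecules at ωB97M-V/def2-TZVP//B3LYP-D3(BJ)/def2-SVP in the gas phase of the 4-chlorophenyl member lies 2.9 kcal/mol above that of the ethyl member.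

Now look at each transition state. By bond order is meant the Wiberg bond order in the IAO basis, at B3LYP-D3(BJ)/def2-SVP. How far have the forming bonds come? The mean share of their change in bond order that the two forming bonds have made at the transition state of the ethyl member, 35%, and that at the transition state of the 4-chlorophenyl member, 35%, are about the same, and the transition state is early in both members.

Start at N2, the atom that carries the changed group. For the bond it makes to C9, N2-C9 at the transition state of the ethyl member, 1.99 Å, is shorter than that bond at the transition state of the 4-chlorophenyl member, 2.05 Å. Then go to the other end of the azide, where N8-C6 at the transition state of the 4-chlorophenyl member, 2.24 Å, is shorter than that bond at the transition state of the ethyl member, 2.32 Å. Within the ethyl member, N2-C9 at the transition state of the ethyl member, 1.99 Å, is shorter than N8-C6, 2.32 Å. Within the other member, N2-C9 at the transition state of the 4-chlorophenyl member, 2.05 Å, is shorter than N8-C6, 2.24 Å.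

How evenly do the two bonds form? The synchronicity at the transition state of the 4-chlorophenyl member, 0.88, is larger than that at the transition state of the ethyl member, 0.78.

And where does the step end? The reaction energy in electronic energy between the separate, relaxed molecules of the two sides at ωB97M-V/def2-TZVP//B3LYP-D3(BJ)/def2-SVP in the gas phase for the ethyl member, -30.7 kcal/mol, and that for the 4-chlorophenyl member, -30.8 kcal/mol, are about the same. The barriers can also be read at the level of the geometries: the barrier in electronic energy above the separated molecules at B3LYP-D3(BJ)/def2-SVP in the gas phase for the ethyl member, 6.0 kcal/mol, is lower than that for the 4-chlorophenyl member, 9.2 kcal/mol.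

Does the barrier go along with the N8-C6 distance at the transition state?

In this pair the lower barrier in electronic energy above the separated molecules at ωB97M-V/def2-TZVP//B3LYP-D3(BJ)/def2-SVP in the gas phase goes with the longer N8-C6 distance at the transition state.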